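What could the forecaster see? It saw the structures, the bonds that change, the level and the medium. It saw no number of the calculation. I start where it started, with the drawing: `C[C:7](C)=[CH:3]C(F)(F)F.C[C:9](=[O:8])[O:1][OH:2]>>C[C:7]1(C)[C@H:3](C(F)(F)F)[O:2]1.C[C:9]([OH:8])=[O:1]`. As drawn, from left to right, this step is an epoxidation of an alkene by a peracid (the Prilezhaev reaction). Partner A is `C[C:7](C)=[CH:3]C(F)(F)F`, which bears C3 and C7, and partner B is `C[C:9](=[O:8])[O:1][OH:2]`, which bears O1, O2, H2, O8 and C9.

I read the left side. C7 carries two methyl groups. C3 carries a trifluoromethyl group and one hydrogen. C7 and C3 share the double bond. In the other molecule O2 sits between O1 and H2. O1 is joined to C9, and C9 also carries the carbonyl oxygen O8 and a methyl group.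

Now the right side. O2 sits on both C7 and C3, in a three-membered ring. The former H2 sits on O8. So C7-O2 and C3-O2 form, and H2-O8 forms. O2-H2 breaks, and O2-O1 breaks. Three bonds form and two break. C7-C3 drops to a single bond. O1-C9 rises to a double bond. C9-O8 drops to a single bond.

Now the forecaster's reasoning. The forecaster reasoned that the two methyl groups on C7 would push electron density into the double bond and lower the barrier. The forecaster reasoned that the trifluoromethyl group on C3 would drain that double bond and raise the barrier. The height was expected to come from balancing the two. For the proton, the forecaster pictured a transfer that would have barely begun at the saddle point. H2 should stay on O2, stretched a little beyond a normal hydroxyl length. O8 should wait at a contact distance from H2. The forecaster expected the peroxide cleavage and the new carbon-oxygen bonds to be well along by then. The forecaster concluded that the transition state would be central overall.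

I turn to the calculation, and energies need a convention. Unless something else is named, an energy here is an enthalpy at ωB97X-D/def2-TZVP on geometries from B3LYP-D3(BJ)/def2-SVP in the gas phase and a barrier is counted from the separated molecules.

How many stages does the path have? The path has a single stage. How high is its saddle point? On the geometries optimised at B3LYP-D3(BJ)/def2-SVP, the saddle point's and those of the minima on both sides, the barrier in enthalpy above the separated molecules in the gas phase comes to 13.2 kcal/mol at B3LYP-D3(BJ)/def2-SVP, 12.1 kcal/mol at B3LYP-D3(BJ)/6-31G(d), 19.0 kcal/mol at PBE0-D3(BJ)/def2-TZVP, 22.3 kcal/mol at ωB97X-D/6-311+G(d,p) and 25.2 kcal/mol at ωB97X-D/def2-TZVP. The blind forecast of 16.0 kcal/mol for the barrier in enthalpy above the separated molecules at ωB97X-D/def2-TZVP//B3LYP-D3(BJ)/def2-SVP in the gas phase turned out 9.2 kcal/mol too low.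

I look across to the other side of the step. Between the two sides stands a reaction energy that comes to -50.0 kcal/mol in enthalpy between the separate, relaxed molecules of the two sides at ωB97X-D/def2-TZVP//B3LYP-D3(BJ)/def2-SVP in the gas phase.

What does each partner pay for its transition-state shape? The electronic distortion energy of partner B at B3LYP-D3(BJ)/def2-SVP in the gas phase, 29.3 kcal/mol, is larger than that of partner A, 3.1 kcal/mol. Against that stands an electronic interaction energy of -18.7 kcal/mol between the two distorted partners at the transition state at B3LYP-D3(BJ)/def2-SVP in the gas phase. The frontier orbitals get one look: the gap from the HOMO of partner A to the LUMO of partner B at B3LYP-D3(BJ)/def2-SVP, 7.1 eV, and the gap from the HOMO of partner B to the LUMO of partner A at B3LYP-D3(BJ)/def2-SVP, 7.2 eV, are about the same.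

Now the proton, and I begin with the bond it starts in. The calculation begins from O2-H2 measuring 0.99 Å at the reactant end of the path. The optimised saddle point has O2-H2 measuring 1.02 Å at the transition state. The forecast of 1.02 Å for O2-H2 turned out exactly right, which counts as a hit.

The other bond on H2 is H2-O8. At the saddle point I read H2-O8 measuring 1.57 Å. The forecast of 1.65 Å for H2-O8 turned out 0.08 Å too long, which counts as a hit.

Then the heavy atoms. For the peroxide bond I take O2-O1 measuring 1.43 Å at the reactant end of the path, and then O2-O1 measuring 1.86 Å at the transition state. I compare the two contacts to the double bond: C3-O2 at the transition state, 1.94 Å, is shorter than C7-O2, 2.21 Å.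

Lengths are done, and I move to electrons. By bond order is meant the Wiberg bond order in the IAO basis, by charge the IAO charge, at B3LYP-D3(BJ)/def2-SVP. The bond order of C3-O2 at the transition state, 0.39, is larger than that of C7-O2, 0.22. The bond order of O2-H2 at the transition state, 0.69, is larger than that of O2-O1, 0.49.

Next I follow the charge between the partners. Partner A has given up 0.34 e of charge at the transition state, and partner B has taken up 0.34 e of charge at the transition state. I check the far end of the peroxide bond, with O1 with a charge of -0.16 e at the reactant end of the path, and then O1 with a charge of -0.34 e at the transition state.

How far has each bond come? On the peroxide bond, O2-O1 stands at 50% of its change in bond order. Then the two new carbon-oxygen bonds: C3-O2 stands at 41% of its change in bond order, and C7-O2 stands at 26% of its change in bond order. For the proton, H2-O8 stands at 17% of its change in bond order, and O2-H2 stands at 13% of its change in bond order. Along the path O2-O1 changes before O2-H2. On average the several forming and breaking bonds stand at 29% of their change in bond order at the transition state. The calculation also assigns a synchronicity of 0.73 at the transition state.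

Where does the saddle point stand on the path? The blind forecast that the transition state would be central does not hold: the transition state is early.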